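The drawing comes first, and only the drawing: `CO[B:6](OC)[C@H:7]1[CH:2]=[CH:8][C:1](F)=[CH:9]1>>CO[B:6](OC)[C@@H:2]1[CH:7]=[CH:9][C:1](F)=[CH:8]1`. On the left, B6 carries two methoxy groups and sits on C7, a ring carbon that also bears one hydrogen. C7 has C2 and C9 as its ring neighbours, and each of these two bears one hydrogen. The fluorine sits on C1, which is joined to C8 and C9, so it stands on neither C2 nor C7 and is bonded to neither. The ring has five members. On the right, B6 sits on C2. What must change? B6-C2 forms and B6-C7 breaks. C7-C9 rises to a double bond, C8-C1 rises to a double bond, C2-C8 drops to a single bond and C1-C9 drops to a single bond.

As drawn, from left to right, this step is a [1,5]-sigmatropic shift of a boryl group around a cyclopentadiene ring.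

The two sides of this step are mirror images of one molecule, which a drawing without stereo marks does not show: the step is degenerate.

What would one expect from these structures alone? The forecaster pictured the boron sliding across the edge of the ring with its empty p orbital in contact with the ring pi system. It reasoned that the new bond would form as the old one broke, so the boron should sit over C2 and C7 at the saddle. The forecaster reasoned that lone pairs on the two methoxy groups would flow into the boron p orbital, and it expected this to weaken the contact with the ring at the transition state. It guessed a value for the barrier from this. The forecaster reasoned that a degenerate shift would have its transition state at the midpoint of the path. It expected the forming bond and the breaking bond to change in step, and it expected a single saddle in one stage.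

One convention comes ahead of any number: energies are given in electronic energy at B3LYP-D3(BJ)/def2-SVP in the gas phase and a barrier is counted from the minimum at the reactant end of the path, unless something else is named. For the bonds, bond orders are Wiberg bond orders in the IAO basis.

How long are B6-C2 and B6-C7 near the reactant end of the path? 3% into the stretch of the path in which the bonds change, the electronic energy at B3LYP-D3(BJ)/def2-SVP in the gas phase stands at 2.4 kcal/mol above the minimum at the reactant end of the path; B6-C2 is 2.33 Å long (bond order 0.09), B6-C7 is 1.62 Å long (0.83).

And where does the transition state lie? The transition state lies at 50% of the stretch of the path in which the bonds change. What do B6-C2 and B6-C7 look like there? 50% into the stretch of the path in which the bonds change, the electronic energy at B3LYP-D3(BJ)/def2-SVP in the gas phase stands at 13.2 kcal/mol above the minimum at the reactant end of the path; B6-C2 is 1.82 Å long (bond order 0.48), B6-C7 is 1.82 Å long (0.48). The blind forecast that the transition state would be central holds: judged by how far the bond changes have come at the transition state, 50% on average (under 40% early, over 60% late), the transition state is central; the per cent of the stretch says where it lies on the way, which is another measure.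

Do B6-C2 and B6-C7 change together or one after the other? B6-C2 is half changed at 49% of the stretch of the path in which the bonds change, and B6-C7 is half changed at 51% of that stretch. The blind forecast that the two bonds would change together along the path is left without a verdict here.

How high is that saddle? The calculation gives a 13.7 kcal/mol barrier at ωB97M-V/def2-TZVP//B3LYP-D3(BJ)/def2-SVP in the gas phase, in electronic energy, above the minimum at the reactant end of the path. Beside it stands a 13.2 kcal/mol barrier at B3LYP-D3(BJ)/def2-SVP in the gas phase, in electronic energy, above the minimum at the reactant end of the path. The blind forecast of 15.0 kcal/mol for the barrier in electronic energy above the minimum at the reactant end of the path at B3LYP-D3(BJ)/def2-SVP in the gas phase turned out 1.8 kcal/mol too high, which counts as a hit. As for the profile, the blind forecast that the path would run in one stage holds: the path runs in one stage.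

What remains of B6-C7 beyond the saddle, and how long is B6-C2 there? 97% into the stretch of the path in which the bonds change, the electronic energy at B3LYP-D3(BJ)/def2-SVP in the gas phase stands at 2.4 kcal/mol above the minimum at the reactant end of the path; B6-C2 is 1.62 Å long (bond order 0.83), B6-C7 is 2.33 Å long (0.09). The point at 97% of that stretch is not the path's end: its energy stands 2.4 kcal/mol above the minimum at the product end of the path. The calculation closes with a reaction energy of 0.0 kcal/mol at B3LYP-D3(BJ)/def2-SVP in the gas phase, in electronic energy, between the minima at the two ends of the path.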